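`C/[CH:4]=[C:5](\O)N[CH:2](C)[CH:7]=O`

Before any number is trusted, what has to happen to the atoms? C2-C5 forms and C7-C4 forms, while C2-C7 breaks. The reactant `C/[CH:4]=[C:5](\O)N[CH:2](C)[CH:7]=O` carries its formyl carbon C7 on C2, and C4 is joined to C5 by a double bond as drawn. In the product `C[CH:4]([CH:7]=O)[C:5]1(O)N[CH:2]1C` the formyl group stands on C4, and C2, C5 and the nitrogen between them make up a three-membered ring. C5-C4 drops to a single bond. At the saddle point the reacting atoms C2, C5, C4 and C7 form a ring of four atoms.

A sceptic then asks what a barrier for this step means at all. The saddle point and the minima on both sides were optimised at B3LYP-D3(BJ)/def2-SVP, and every other level is a single point on those geometries. The convention has to be fixed too: unless something else is named, an energy here is an electronic energy at B3LYP-D3(BJ)/def2-SVP in the gas phase, and a barrier is counted from the minimum at the reactant end of the path.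

How does the barrier of this one saddle point depend on the level that is named with it? What does the dispersion term contribute? How does the reaction energy come out at each level?

The dispersion term can be separated cleanly: at B3LYP-D3(BJ)/def2-SVP, in electronic energy, the D3(BJ) dispersion term lowers the barrier, counted from the minimum at the reactant end of the path, by 1.5 kcal/mol. Next in the list of levels, going from B3LYP-D3(BJ)/def2-SVP to M06-2X/def2-TZVP//B3LYP-D3(BJ)/def2-SVP, in electronic energy in the gas phase, raises the barrier, counted from the minimum at the reactant end of the path, by 1.3 kcal/mol. For the remaining level, going from B3LYP-D3(BJ)/def2-SVP to ωB97M-V/def2-TZVP//B3LYP-D3(BJ)/def2-SVP, in electronic energy in the gas phase, moves the barrier, counted from the minimum at the reactant end of the path, by 0.6 kcal/mol, which counts as about the same.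

Now the barriers themselves, which the shifts only hint at: on the geometries optimised at B3LYP-D3(BJ)/def2-SVP, the saddle point's and those of the minima on both sides, the barrier in electronic energy above the minimum at the reactant end of the path in the gas phase comes to 62.9 kcal/mol at B3LYP-D3(BJ)/def2-SVP, 64.4 kcal/mol at B3LYP/def2-SVP, 64.1 kcal/mol at M06-2X/def2-TZVP and 63.4 kcal/mol at ωB97M-V/def2-TZVP.

What is left is the energy between the two ends of the path. The geometry's own level yields a reaction energy in electronic energy between the minima at the two ends of the path at B3LYP-D3(BJ)/def2-SVP in the gas phase that comes to 12.6 kcal/mol. With the dispersion term left out, the calculation has a reaction energy in electronic energy between the minima at the two ends of the path at B3LYP/def2-SVP//B3LYP-D3(BJ)/def2-SVP in the gas phase that comes to 13.7 kcal/mol. The next single points give a reaction energy in electronic energy between the minima at the two ends of the path at M06-2X/def2-TZVP//B3LYP-D3(BJ)/def2-SVP in the gas phase that comes to 7.8 kcal/mol. The list closes with a reaction energy in electronic energy between the minima at the two ends of the path at ωB97M-V/def2-TZVP//B3LYP-D3(BJ)/def2-SVP in the gas phase that comes to 8.3 kcal/mol.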